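We begin at the reactant end of the path, with nothing changed yet, and we write the whole step on the board: `CC/[CH:2]=[N+:5](/C)[CH2-:4].CO[C:6](C)=[CH2:3]>>CC[C@@H:2]1[N:5](C)[CH2:4][C@:6](C)(OC)[CH2:3]1`.

As drawn, from left to right, this step is a 1,3-dipolar cycloaddition of an azomethine ylide to an alkene.

Let us read the left side atom by atom. In `[CH2-:4]/[N+:5](C)=[CH:2]\CC`, C2 carries the ethyl group and a hydrogen, and it is joined to N5 by a double bond. N5 carries a methyl group and a formal positive charge. C4 is a methylene end on N5, and it carries a formal negative charge. In `[CH2:3]=[C:6](C)OC`, C6 carries a methyl group and a methoxy group, and C3 is the terminal methylene carbon, joined to C6 by a double bond.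

Now the right side. In `CC[C@H:2]1[CH2:3][C@@:6](C)(OC)[CH2:4][N:5]1C`, C2, C3, C6, C4 and N5 make up a five-membered ring, and every substituent of the left side is still in place: ethyl on C2, methyl on N5, methyl and methoxy on C6. Reading across the arrow, we see that two bonds form, C2-C3 and C4-C6. C2-N5 drops to a single bond, and C3-C6 drops to a single bond as well. The path we follow is the endo one, with the methyl group on C6 as the reference group.

For everything that comes, the level is B3LYP-D3(BJ)/def2-SVP in the gas phase, the energies are given in electronic energy and a barrier is counted from the complex of the two partners, unless something else is named. Also, the bond orders are of Wiberg's kind, in the IAO basis.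

We keep our eyes on the two distances C2-C3 and C4-C6. Once 3% of the stretch of the path in which the bonds change lies behind, the electronic energy at B3LYP-D3(BJ)/def2-SVP in the gas phase has come to 3.0 kcal/mol above the complex of the two partners; C2-C3 measures 2.77 Å (bond order 0.07), C4-C6 measures 2.92 Å (0.06).

Where, along the making of C2-C3 and C4-C6, does the transition state lie? The transition state comes at 35% of the stretch of the path in which the bonds change.

How high is the saddle point at which C2, C3, C4, C6 and N5 form their ring of five atoms? In the calculation it stands at a barrier of 6.4 kcal/mol above the complex of the two partners, in electronic energy at B3LYP-D3(BJ)/def2-SVP in the gas phase. Beside it we write a barrier of 8.4 kcal/mol above the complex of the two partners, in electronic energy at ωB97M-V/def2-TZVP//B3LYP-D3(BJ)/def2-SVP in the gas phase.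

How far have the forming bonds C2-C3 and C4-C6 come at that saddle point? The two forming bonds have made 25% of their change in bond order at the transition state, on average: by that measure (under 40% early, over 60% late) it is early; where it lies on the way, in per cent of the stretch, is another measure. Along the path the bonds change in one stage.

We return to C2-C3 and C4-C6 on the other side of the saddle point. Once 48% of the stretch of the path in which the bonds change lies behind, the electronic energy at B3LYP-D3(BJ)/def2-SVP in the gas phase has come to 4.1 kcal/mol above the complex of the two partners; C2-C3 measures 2.22 Å (bond order 0.47), C4-C6 measures 2.39 Å (0.40).

The path goes on beyond the point at 48% of that stretch: the energy there is still 60.0 kcal/mol above the minimum at the product end of the path. The calculation gives a reaction energy of -55.9 kcal/mol between the minima at the two ends of the path, in electronic energy at B3LYP-D3(BJ)/def2-SVP in the gas phase.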